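In `C[N+:5](=[CH2:2])[N-:7]C(=O)C(F)(F)F` a methyl group sits on N5, and N5 is joined by a double bond to the methylene carbon C2, which carries two hydrogens. N5 is also bonded to N7, and N7 bears a trifluoroacetyl group through its carbonyl carbon. N5 carries the formal positive charge and N7 the formal negative charge. In `c1coc([C:1]#[CH:3])n1` the triple bond C3-C1 has one hydrogen on C3, and C1 carries an oxazole ring, attached through the ring carbon that stands between the ring oxygen and the ring nitrogen. The product side holds one molecule, `C[N:5]1[CH2:2][CH:3]=[C:1](c2ncco2)[N:7]1C(=O)C(F)(F)F`.

The step drawn here, read from left to right, is a 1,3-dipolar cycloaddition of an azomethine imine to an alkyne.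

Which bonds are new on the product side? C2-C3 forms between the methylene carbon and the alkyne carbon that carries the hydrogen. N7-C1 forms between the nitrogen that bears the trifluoroacetyl group and the alkyne carbon that bears the oxazole ring. Each of the two new bonds starts from one end of the three-atom unit C2, N5, N7.

Which bonds are gone? No bond between two labelled atoms is lost outright. C2-N5 drops to a single bond. C3-C1 is drawn triple in the alkyne and double in the product.

What becomes of the formal charges? N5 and N7 carry none on the product side.

What ring appears? The product contains a new five-membered ring with two neighbouring nitrogens.

Electronic energies in the gas phase are used throughout; the geometries come from B3LYP-D3(BJ)/def2-SVP and stay the same at both levels; each reaction energy is taken between the separate, relaxed molecules of the two sides.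

From B3LYP/def2-SVP to B3LYP-D3(BJ)/def2-SVP this step's reaction energy goes from -53.7 kcal/mol to -62.0 kcal/mol; the shift is -8.3 kcal/mol.

For this class (448 counted steps), the same change of level shifts the reaction energy by -8.1 kcal/mol in the median, by -9.6 kcal/mol to -6.9 kcal/mol in eight of ten; this step is not among those counted; it lies inside that span.

Given a further step of the class, take 8.1 kcal/mol off its reaction energy at B3LYP/def2-SVP to estimate the one at B3LYP-D3(BJ)/def2-SVP, usually to within 1.5 kcal/mol (how far that span reaches from its median); such a margin covers the move from one level to the other and says nothing of the error left at the second.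

This step by the rule: -53.7 kcal/mol less 8.1 kcal/mol comes to -61.8 kcal/mol, against -62.0 kcal/mol at B3LYP-D3(BJ)/def2-SVP; the difference, 0.2 kcal/mol, is inside the margin; taken over unchanged, the value at B3LYP/def2-SVP would lie 8.3 kcal/mol from the one at B3LYP-D3(BJ)/def2-SVP.

How often such an estimate holds was counted on some computed cases of the class; for further cases it may hold less often.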